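Five atoms form the ring in which the bonds change, and the drawn reaction names them: `COC(=O)[CH:3]=[N+:5]=[N-:1].Fc1cc(F)cc(C[C:6]#[CH:9])c1>>COC(=O)[C@H:3]1[N:5]=[N:1][CH:9]=[C:6]1Cc1cc(F)cc(F)c1`. C3, N5 and N1 come from `COC(=O)[CH:3]=[N+:5]=[N-:1]`, C6 and C9 from `[CH:9]#[C:6]Cc1cc(F)cc(F)c1`. Two bonds form, C3-C6 and N1-C9, while C3-N5 drops to a single bond and C6-C9 to a double bond.

Now one group is exchanged. In the methoxycarbonyl member C3 carries the ester group. In the hydrogen member `[CH2:3]=[N+:5]=[N-:1]` takes the place of that partner, and C3 carries a hydrogen. The other partner is the same in both. The change therefore sits directly on a ring atom, at one end of the new bond C3-C6.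

What has to be known? Does a group on that atom alter the barrier at all, and by how much? Does C3-C6 stand differently at the transition state, and does N1-C9 at the other end of the ring? Where does the charge sit? Where does the step end?

An energy needs its terms named at the outset. The setting, unless another is named: electronic energy, ωB97M-V/def2-TZVP//B3LYP-D3(BJ)/def2-SVP, the gas phase, with a barrier measured from the separated molecules. For the barrier itself, from the hydrogen member to the methoxycarbonyl member the barrier in electronic energy above the separated molecules at ωB97M-V/def2-TZVP//B3LYP-D3(BJ)/def2-SVP in the gas phase goes up by 1.9 kcal/mol, from 16.7 kcal/mol to 18.6 kcal/mol.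

A barrier is one number for a whole step, and the transition states have to be taken apart bond by bond. The terms for that come here. By bond order is meant the Wiberg bond order in the IAO basis, by charge the IAO charge, at B3LYP-D3(BJ)/def2-SVP. Where on the path does each saddle point stand? In the calculation, the transition state is early in both members.

Has C3-C6, the bond on the atom with the group, come as far in the methoxycarbonyl member as in the hydrogen member? Has N1-C9? Do C6 and C9 carry different charges? Side by side at their saddle points, the two members are about the same in the share of its change in bond order that C3-C6 has made, the share of its change in bond order that N1-C9 has made, the charge on C6 and the charge on C9, all at the transition state.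

What of C3 itself, the atom that carries the group? The charge on C3 at the transition state of the methoxycarbonyl member, -0.18 e, is more positive than that at the transition state of the hydrogen member, -0.30 e. And N1, at the other end of the three atoms from the first partner? The charge on N1 at the transition state of the methoxycarbonyl member, -0.05 e, is more positive than that at the transition state of the hydrogen member, -0.09 e.

Where does each step end? The products `COC(=O)[C@H:3]1[N:5]=[N:1][CH:9]=[C:6]1Cc1cc(F)cc(F)c1` and `Fc1cc(F)cc(C[C:6]2=[CH:9][N:1]=[N:5][CH2:3]2)c1` both hold the closed ring, with the ester group or the hydrogen still on C3. The reaction energy in electronic energy between the separate, relaxed molecules of the two sides at ωB97M-V/def2-TZVP//B3LYP-D3(BJ)/def2-SVP in the gas phase for the methoxycarbonyl member, -49.3 kcal/mol, is higher than that for the hydrogen member, -56.4 kcal/mol.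

How far do the barriers hang on the method chosen? From the calculation that made the geometries, the barrier in electronic energy above the separated molecules at B3LYP-D3(BJ)/def2-SVP in the gas phase for the hydrogen member, 13.3 kcal/mol, and that for the methoxycarbonyl member, 12.9 kcal/mol, are about the same.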